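Bonds to make and break in `C/[C:3](O)=[C:1](\C)[C:8](=[O:7])[NH:2]C>>C[C:3](O)([C:1](C)=[C:8]=[O:7])[NH:2]C`: N2-C3 has to be made, N2-C8 has to be broken. A class means here the same pattern of bonds that form, break or change their order, between the same elements; its members are steps of two public data sets, computed anew.

Reactant first: an enol and a secondary amide in one open chain, with no ring as drawn and no formal charge on any atom. C8 is the amide carbon, bonded to the carbonyl oxygen O7, to N2 and to C1. Besides C8, N2 bears one hydrogen and one methyl group. C1 bears a methyl group and is joined to C3 by a double bond. C3 bears a methyl group and the hydroxy group. As drawn, the methyl groups on C1 and C3 stand on the same side of that double bond, with the hydroxy group and C8 on the other side. Note that N2 and C3 start out three bonds apart, linked through C8 and C1.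

In the step, one bond forms and one breaks: N2 comes off C8 and attaches to C3, the carbon with the hydroxy group. C3-C1 drops to a single bond, and C8-C1 rises to a double bond. C8-O7 is drawn double on both sides of the arrow. No hydrogen changes atoms. At the saddle point, N2, C3, C1 and C8 form a ring of four atoms, and O7 lies outside that ring, on C8-O7, a bond that changes.

New in the product is a ketene unit, with C8 now bearing just C1 and O7. C3 is now a saturated carbon with four different substituents: methyl, hydroxy, the methylamino nitrogen N2, and C1. The drawn product leaves the configuration at C3 open.

Electronic energies in the gas phase, barriers from the minimum at the reactant end of the path; both levels on geometries from B3LYP-D3(BJ)/def2-SVP. Between M06-2X/def2-TZVP and ωB97M-V/def2-TZVP this step's barrier moves by -2.3 kcal/mol: from 52.7 kcal/mol to 50.4 kcal/mol. Eight of ten of the 181 steps of its class computed alike show a move between -2.2 kcal/mol and -0.9 kcal/mol, with a median of -1.5 kcal/mol: this step lies under the lower end of that span. In eight of ten or more of these steps the class's median, added to the barrier at M06-2X/def2-TZVP, gave the barrier at ωB97M-V/def2-TZVP to within 0.7 kcal/mol: on a next step of the class computed alike allow for that much. This step's own sum, 51.2 kcal/mol, misses its barrier at ωB97M-V/def2-TZVP by 0.8 kcal/mol: more than the allowance; with nothing added the two barriers lie 2.3 kcal/mol apart; this step is one of the 181 steps counted.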